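Start with the two dienes as drawn. The methyl member is `C/[CH:7]=[C:2](O)\[C:4](C)=[CH:8]\N` and the amino member is `C/[CH:7]=[C:2](O)\[C:4](N)=[CH:8]\N`. In each, C7 carries a methyl group, C2 a hydroxyl group and C8 an amino group. The one position that varies is C4, which bears a methyl group in one case and an amino group in the other. The whole change reads `C/[CH:7]=[C:2](O)\[C:4](C)=[CH:8]\N>>C[CH:7]1[C:2](O)=[C:4](C)[CH:8]1N` for the methyl member. C8-C7 forms and closes a ring of four atoms. C2-C7 drops to a single bond, and C4-C8 drops to a single bond as well. C2-C4 rises to a double bond. C4 itself takes no part in the new bond. It sits next to C8, one of the two carbons that join up, and it belongs to two of the bonds that change their order.

What would one expect from the structures alone? The forecaster reasoned that the group on C4 stays on a trigonal carbon throughout, so that its influence should be electronic. It thought that an amino group would act as a strong donor and a methyl group as a weak one. The lone pair was expected to feed into the growing double bond between C2 and C4 and to ease the cost of giving up the two original double bonds. The forecaster argued that the amino reactant might itself be steadied by conjugation, which should cancel part of the gain. On balance the donor was expected to help the transition state more than the starting diene.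

Before any energy, the convention: barriers are counted from the minimum at the reactant end of the path; unless something else is named they are given in electronic energy, in the gas phase, at ωB97M-V/def2-TZVP//B3LYP-D3(BJ)/def2-SVP. On the two climbs, the blind forecast that the amino member would have the lower barrier does not hold: the barrier in electronic energy above the minimum at the reactant end of the path at ωB97M-V/def2-TZVP//B3LYP-D3(BJ)/def2-SVP in the gas phase for the methyl member, 35.7 kcal/mol, and that for the amino member, 36.1 kcal/mol, are about the same. The calculation finds that the barrier in electronic energy above the minimum at the reactant end of the path at ωB97M-V/def2-TZVP//B3LYP-D3(BJ)/def2-SVP in the gas phase of the amino member and that of the methyl member lie 0.4 kcal/mol apart, which counts as about the same.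

Now the transition states, for which bond orders are Wiberg bond orders in the IAO basis and charges are IAO charges, at B3LYP-D3(BJ)/def2-SVP. C8 is the ring-closing carbon beside the varied group, and the calculation finds that the charge on C8 at the transition state of the amino member, -0.03 e, is more negative than that at the transition state of the methyl member, 0.02 e. For the new bond and its other end, the two members are about the same in the share of its change in bond order that C8-C7 has made and the charge on C7, all at the transition state. As for the place of the saddle point on the path, the transition state is central in both members. At the geometry's own level the calculation gives a barrier of 33.8 kcal/mol in electronic energy above the minimum at the reactant end of the path at B3LYP-D3(BJ)/def2-SVP in the gas phase for the methyl member. Its counterpart is a barrier of 35.6 kcal/mol in electronic energy above the minimum at the reactant end of the path at B3LYP-D3(BJ)/def2-SVP in the gas phase for the amino member. What remains is where each step ends, and the calculation finds that the reaction energy in electronic energy between the minima at the two ends of the path at ωB97M-V/def2-TZVP//B3LYP-D3(BJ)/def2-SVP in the gas phase for the amino member, 7.9 kcal/mol, is higher than that for the methyl member, 5.6 kcal/mol.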